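Start with the bonds to be made and broken, and read them off the labels as you go: `[N-:9]=[N+:8]=[O:1].C/[CH:7]=[CH:5]/CO>>C[C@H:7]1[N:9]=[N:8][O:1][C@@H:5]1CO`. The step drawn here, read from left to right, is a 1,3-dipolar cycloaddition of nitrous oxide to an alkene. Which bonds are new on the product side? You find two, O1-C5 and N9-C7. And what is gone? No pair of atoms comes apart, but O1-N8 drops to a single bond and C5-C7 drops to a single bond. What are the two molecules on the left? One is nitrous oxide, a three-atom chain with O1 at one end, N9 at the other and N8 in the centre; as drawn, N9 carries the negative formal charge and N8 the positive one. The other is an alcohol with an open chain of four carbons, its double bond lying between C5 and C7. What sits on those carbons? C7 bears a methyl group and C5 a hydroxymethyl group, and each keeps one hydrogen. On the right you have one molecule, a five-membered ring with no formal charges, in which a double bond joins N9 and N8; C5 and C7 are drawn as stereocentres. Both levels are run on one set of geometries, from B3LYP-D3(BJ)/def2-SVP; electronic energies in the gas phase are used throughout; a reaction energy is the difference between the separate, relaxed molecules of the two sides. For this step the calculation gives a reaction energy of -11.6 kcal/mol at B3LYP-D3(BJ)/def2-SVP and of -16.2 kcal/mol at ωB97M-V/def2-TZVP: the reaction energy shifts by -4.6 kcal/mol. For this class (284 counted steps), the shift has its median at -4.8 kcal/mol; -6.0 kcal/mol to -3.9 kcal/mol holds eight of ten; this step is among those counted and lies inside that span. On a further step of the class, the estimate of the reaction energy at ωB97M-V/def2-TZVP is the value at B3LYP-D3(BJ)/def2-SVP less 4.8 kcal/mol; 1.2 kcal/mol is the margin, that span's farthest reach from its median; the margin tells how well the one level can stand in for the other in this class, not how accurate either is. This step by the rule: -11.6 kcal/mol less 4.8 kcal/mol comes to -16.4 kcal/mol, against -16.2 kcal/mol at ωB97M-V/def2-TZVP, a gap of 0.2 kcal/mol, inside the margin; taken over unchanged, the value at B3LYP-D3(BJ)/def2-SVP would lie 4.6 kcal/mol from the one at ωB97M-V/def2-TZVP.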